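The starting structure, `CC[C@@:2]1(c2ccccc2F)[CH2:7][C:9](=O)[O:8]1`, is a four-membered lactone. C2 carries an ethyl group and an ortho-fluorophenyl ring, and its two remaining bonds lead to the ring oxygen O8 and to the methylene carbon C7. C9 is the carbonyl carbon of the ring, bonded to C7 and to O8. Two rival paths start from this lactone, and they differ in which pair of opposite ring bonds is cut. On both paths the ring ends up as two separate molecules.

In the loss of carbon dioxide, C2-O8 and C7-C9 break. C7-C2 rises to a double bond and O8-C9 rises to a double bond. The products are the alkene `C=C(CC)c1ccccc1F` and carbon dioxide, `O=C=O`. Written with labels, the change is `CC[C@@:2]1(c2ccccc2F)[CH2:7][C:9](=O)[O:8]1>>CC[C:2](c1ccccc1F)=[CH2:7].O=[C:9]=[O:8]`. In the loss of a ketene, C7-C2 and O8-C9 break. C7-C9 rises to a double bond and C2-O8 rises to a double bond. The products are the ketone `CCC(=O)c1ccccc1F` and ketene, `C=C=O`. With labels, this change is `CC[C@:2]1(c2ccccc2F)[CH2:7][C:9](=O)[O:8]1>>CC[C:2](c1ccccc1F)=[O:8].O=[C:9]=[CH2:7]`. The lactone drawn here is the mirror image of the one drawn above, but either enantiomer can take either path.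

The forecaster reasoned that the substitution at C2 would decide between the two. It thought that C2-O8 would loosen first on the carbon dioxide path and that positive charge would build on C2. The aromatic ring and the ethyl group should ease that charge, and the departing oxygen should carry negative charge away into an incipient carboxylate. Carbon dioxide was thought to be a very stable fragment to lose. The ketene path should offer no comparable stabilization of charge as the bond between C2 and the methylene stretches, and the forecaster reasoned that the high-energy ketene would make that fragmentation more endothermic. It also argued that the acyl bond O8-C9 would resist cleavage through its partial double-bond character. The forecaster expected that the loss of carbon dioxide path would have the clearly lower barrier, and it guessed a size for the gap between the two.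

Unless something else is named, an energy here is an electronic energy at ωB97M-V/def2-TZVP on geometries from B3LYP-D3(BJ)/def2-SVP in the gas phase, and a barrier is counted from the reactant at its lowest located minimum. The blind forecast that the loss of carbon dioxide path would have the lower barrier holds: the barrier in electronic energy above the reactant at its lowest located minimum at ωB97M-V/def2-TZVP//B3LYP-D3(BJ)/def2-SVP in the gas phase on the loss of carbon dioxide path, 40.7 kcal/mol, is lower than that on the loss of a ketene path, 56.2 kcal/mol. On the size of the gap, the blind forecast of 10.0 kcal/mol for the gap by which the loss of carbon dioxide path would lie below the other, both barriers taken in electronic energy above the reactant at its lowest located minimum at ωB97M-V/def2-TZVP//B3LYP-D3(BJ)/def2-SVP in the gas phase, came out 5.5 kcal/mol too small. The loss of carbon dioxide path is favoured over the loss of a ketene path, of the paths computed, and the barrier in electronic energy above the reactant at its lowest located minimum at ωB97M-V/def2-TZVP//B3LYP-D3(BJ)/def2-SVP in the gas phase of the loss of a ketene path lies 15.5 kcal/mol above that of the loss of carbon dioxide path. Each path also delivers its own pair of molecules, and the reaction energy in electronic energy between the separate, relaxed molecules of the two sides at ωB97M-V/def2-TZVP//B3LYP-D3(BJ)/def2-SVP in the gas phase on the loss of carbon dioxide path, -5.0 kcal/mol, is lower than that on the loss of a ketene path, 29.3 kcal/mol. For comparison, the barrier in electronic energy above the reactant at its lowest located minimum at B3LYP-D3(BJ)/def2-SVP in the gas phase on the loss of a ketene path, 49.3 kcal/mol, is higher than that on the loss of carbon dioxide path, 35.1 kcal/mol.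

What do the two transition states look like? By bond order is meant the Wiberg bond order in the IAO basis, by charge the IAO charge, at B3LYP-D3(BJ)/def2-SVP. As for the position of the saddle point along the path, the transition state is central in both paths. The next question is how far the ring bonds have gone. The mean share of their change in bond order that the two breaking bonds have made at the transition state of the loss of carbon dioxide path, 58%, and that at the transition state of the loss of a ketene path, 55%, are about the same. Each path also has its own pair of breaking bonds to compare. At the transition state of the loss of carbon dioxide path, C2-O8 is further along than C7-C9. At the transition state of the loss of a ketene path, O8-C9 is less advanced than C7-C2. The synchronicity puts the two bonds of a path into one figure, and the synchronicity at the transition state of the loss of carbon dioxide path, 0.58, is smaller than that at the transition state of the loss of a ketene path, 0.74.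

The charges can be taken atom by atom around the ring. At the carbon that bears the ethyl group and the aromatic ring, the charge on C2 at the transition state of the loss of carbon dioxide path, 0.25 e, is more negative than that at the transition state of the loss of a ketene path, 0.35 e. At the ring oxygen, the charge on O8 at the transition state of the loss of a ketene path, -0.38 e, is more positive than that at the transition state of the loss of carbon dioxide path, -0.55 e. The carbonyl carbon of the ring comes next: the charge on C9 at the transition state of the loss of carbon dioxide path, 0.56 e, is more positive than that at the transition state of the loss of a ketene path, 0.46 e. The methylene carbon remains: the charge on C7 at the transition state of the loss of a ketene path, -0.45 e, is more negative than that at the transition state of the loss of carbon dioxide path, -0.37 e. Does the charge on C7 at the transition state go along with the barrier in this pair?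

In this pair the lower barrier in electronic energy above the reactant at its lowest located minimum at ωB97M-V/def2-TZVP//B3LYP-D3(BJ)/def2-SVP in the gas phase goes with the less negative charge on C7 at the transition state.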